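Let us put the step on the board: `Fc1cccc([CH2:7][OH:8])c1.C[CH:3]=[O:1]>>Fc1cccc([CH:7]=[O:8])c1.C[CH2:3][OH:1]`. On the left, C7 carries the hydroxyl oxygen O8, the hydrogen H7, one further hydrogen and a benzene ring with a fluorine meta to it. Beside it, C3 carries a methyl group and one hydrogen, and it is double-bonded to O1.

The step drawn here, read from left to right, is an uncatalysed transfer of two hydrogens from an alcohol to a carbonyl group.

Now the bookkeeping. H7 leaves C7 and ends on C3, while H8 leaves O8 and ends on O1. So two bonds break, H7-C7 and O8-H8, and two form, H7-C3 and H8-O1. C7-O8 rises to a double bond, and C3-O1 drops to a single bond.

We keep two questions open. How high is the saddle point that connects these two pairs of molecules? And when one of us says "the barrier" of this step, which number is meant, given that a single saddle point can be quoted in several kinds of energy?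

We start by fixing our convention: what follows is electronic energy at ωB97M-V/def2-TZVP on geometries from B3LYP-D3(BJ)/def2-SVP in the gas phase wherever nothing else is named, with each barrier counted from the separated molecules. On that footing the step carries a 26.9 kcal/mol barrier in electronic energy above the separated molecules at ωB97M-V/def2-TZVP//B3LYP-D3(BJ)/def2-SVP in the gas phase.

Now we walk through the kinds of energy one at a time, with the same saddle point in front of us. What becomes of the number once the nuclei vibrate? With zero-point energy included, the step carries a 24.4 kcal/mol barrier in electronic energy with zero-point energy above the separated molecules at ωB97M-V/def2-TZVP//B3LYP-D3(BJ)/def2-SVP in the gas phase. Where do the thermal terms take us? In enthalpy we write a 23.4 kcal/mol barrier in enthalpy above the separated molecules at ωB97M-V/def2-TZVP//B3LYP-D3(BJ)/def2-SVP in the gas phase. And what happens when we turn to free energy? The harmonic treatment gives a 36.5 kcal/mol barrier in free energy (harmonic, 1 atm) above the separated molecules at ωB97M-V/def2-TZVP//B3LYP-D3(BJ)/def2-SVP in the gas phase. The low modes can be handled differently, and treated after Grimme they give a 37.4 kcal/mol barrier in free energy (low modes after Grimme, 1 atm) above the separated molecules at ωB97M-V/def2-TZVP//B3LYP-D3(BJ)/def2-SVP in the gas phase.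

One choice remains on the board. The standard state of a free energy is the reference condition, a fixed pressure for a gas or a fixed concentration for a dissolved species, to which every species is referred. Taking the molar standard state, the harmonic treatment gives a 34.6 kcal/mol barrier in free energy (harmonic, 1 M) above the separated molecules at ωB97M-V/def2-TZVP//B3LYP-D3(BJ)/def2-SVP in the gas phase. With the low modes after Grimme, the same standard state gives a 35.5 kcal/mol barrier in free energy (low modes after Grimme, 1 M) above the separated molecules at ωB97M-V/def2-TZVP//B3LYP-D3(BJ)/def2-SVP in the gas phase.

Where does the step lead once we are over the saddle point?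

The step has a reaction energy in electronic energy between the minima at the two ends of the path at B3LYP-D3(BJ)/def2-SVP in the gas phase that comes to -1.9 kcal/mol.

The step has a reaction energy in electronic energy between the minima at the two ends of the path at ωB97M-V/def2-TZVP//B3LYP-D3(BJ)/def2-SVP in the gas phase that comes to 0.7 kcal/mol.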